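Start with the reactant, `CO[C:7]1=[C:5](Cl)[CH2:9][C:8](=O)[O:2][CH2:6]1`, and you will see a six-membered cyclic ester with one double bond in the ring. What sits on the atoms that will react? C7 bears a methoxy group and C5 bears a chlorine, and these two carbons share the ring double bond. C9 is a methylene lying between C5 and the carbonyl carbon C8. C8 carries its carbonyl oxygen and is also bonded to the ring oxygen O2. O2 is bonded to a second methylene, C6, and C6 in turn is bonded to C7.

Now write the whole reaction with its labels: `CO[C:7]1=[C:5](Cl)[CH2:9][C:8](=O)[O:2][CH2:6]1>>CO[C:7]([C:5](Cl)=[CH2:9])=[CH2:6].O=[C:8]=[O:2]`.

What leaves the ring? The right-hand side holds two molecules, the diene `[CH2:9]=[C:5](Cl)[C:7](=[CH2:6])OC` and carbon dioxide, `O=[C:8]=[O:2]`. Trace the atoms with your finger and you find that the carbon of carbon dioxide is C8, with O2 as one of its two oxygens. Which bonds must go to release that unit? C9-C8 breaks and C6-O2 breaks, so two ring bonds are lost. And what becomes of the four carbons that remain? They form the chain C9, C5, C7, C6. C9-C5 rises to a double bond, C7-C6 rises to a double bond, and C5-C7 drops to a single bond. In the departing unit, O2-C8 rises to a double bond. The chlorine stays on C5 and the methoxy group stays on C7, so you find both substituents on the two inner carbons of the diene, with C9 and C6 as its methylene ends. Every other change you have traced is a change of order between atoms that are already joined in the reactant.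

How high is the barrier for all of this?

Each number in a solvent rests on single points at the gas-phase geometries, in electronic energy at B3LYP-D3(BJ)/def2-SVP, and is set against the gas phase; the barrier is counted from the minimum at the reactant end of the path; up to 0.5 kcal/mol counts as about the same. The calculation gives this step a barrier of 40.5 kcal/mol in the gas phase. For acetonitrile, the conductor-like model lowers the barrier by 4.6 kcal/mol; SMD lowers it by 3.9 kcal/mol. C9 and C6 are the two ring carbons that lose a bond to the departing unit. For toluene, the conductor-like model lowers the barrier by 2.4 kcal/mol; SMD lowers it by 1.6 kcal/mol. Of the two solvents in the conductor-like model, acetonitrile gives the lower barrier, by 2.2 kcal/mol. By charge is meant the IAO charge. The labelled atoms are the ring atoms C7, C5, C9, C8, O2 and C6 as drawn, and the bonds that change at them are C9-C8 and C6-O2, which break, C9-C5, C7-C6 and O2-C8, which rise to double bonds, and C5-C7, which drops to a single bond. The labelled atoms bear 0.18 e more charge, whatever its sign, at the transition state than at the reactant end of the path. Of every 100 steps computed alike whose labelled atoms bear over 0.10 e more charge, signs aside, at the transition state, acetonitrile in the conductor-like model lowers the barrier in 64, leaves it about the same in 21 and raises it in 15: this step is one of the 64 with the lower barrier; in SMD acetonitrile lowers this step's barrier.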